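The question: how does the step `C[C:3](C)=[CH:1]C1CC1.C[C:7](=[O:4])[O:8][OH:5]>>C[C:3]1(C)[C@@H:1](C2CC2)[O:5]1.C[C:7]([OH:4])=[O:8]` run, bond by bond, and how high is its barrier?

In the alkene `C[C:3](C)=[CH:1]C1CC1`, C1 and C3 are the two ends of the double bond. C3 carries two methyl groups, and C1 carries one hydrogen and a cyclopropyl ring. In the peracid `C[C:7](=[O:4])[O:8][OH:5]`, O5 carries H5 and is bonded to O8; O8 is bonded to C7, and C7 carries a methyl group and the carbonyl oxygen O4. The step drawn here, read from left to right, is an epoxidation of an alkene by a peracid (the Prilezhaev reaction). As drawn, C3-O5 and C1-O5 form, O5-O8 breaks, O5-H5 breaks and H5-O4 forms.

The forecaster reasoned that the two methyl groups and the cyclopropyl group would push electron density into the double bond. The attack by O5 should then be relatively easy. The forecaster thought that the weak peroxide bond O5-O8 would stretch ahead of O5-H5. The shift of H5 should lag until the new carbon-oxygen bonds were largely formed. The forecaster expected an early transition state for an electron-rich alkene in a strongly exothermic reaction. The path should run in two stages: oxygen transfer with cleavage of O5-O8, then the hop of H5 to O4.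

Now the path itself. What follows is electronic energy at B3LYP-D3(BJ)/def2-SVP in the gas phase, with each barrier counted from the complex of the two partners, wherever nothing else is named. By bond order is meant the Wiberg bond order in the IAO basis, by charge the IAO charge.

The bonds to watch are those at O5, with H5-O4 beside them: 4% into the stretch of the path in which the bonds change, the electronic energy at B3LYP-D3(BJ)/def2-SVP in the gas phase stands at 9.1 kcal/mol above the complex of the two partners; C3-O5 is 2.38 Å long (bond order 0.06), C1-O5 is 2.48 Å long (0.05), H5-O4 is 1.74 Å long (0.10), O5-H5 is 0.99 Å long (0.75), O5-O8 is 1.51 Å long (0.88).

Where does the transition state lie? The transition state is reached at 34% of the stretch of the path in which the bonds change.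

For O5-O8 and the bonds beside it: 34% into the stretch of the path in which the bonds change, the electronic energy at B3LYP-D3(BJ)/def2-SVP in the gas phase stands at 15.8 kcal/mol above the complex of the two partners; C3-O5 is 2.07 Å long (bond order 0.27), C1-O5 is 2.19 Å long (0.24), H5-O4 is 1.65 Å long (0.14), O5-H5 is 1.01 Å long (0.72), O5-O8 is 1.82 Å long (0.52).

The point at 34% of that stretch is not the path's end: its energy stands 72.6 kcal/mol above the minimum at the product end of the path. Next comes a reaction energy that comes to -56.8 kcal/mol in electronic energy between the minima at the two ends of the path at B3LYP-D3(BJ)/def2-SVP in the gas phase.

How high is the barrier? The calculation gives a barrier of 24.4 kcal/mol in electronic energy above the complex of the two partners at ωB97M-V/def2-TZVP//B3LYP-D3(BJ)/def2-SVP in the gas phase. Along the path itself, the figure is a barrier of 15.8 kcal/mol in electronic energy above the complex of the two partners at B3LYP-D3(BJ)/def2-SVP in the gas phase. The blind forecast of 15.0 kcal/mol for the barrier in electronic energy above the complex of the two partners at B3LYP-D3(BJ)/def2-SVP in the gas phase proved 0.8 kcal/mol too low, which counts as a hit.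

On the place of the saddle point, the blind forecast that the transition state would be early holds: the several forming and breaking bonds have made 25% of their change in bond order at the transition state, on average: by that measure (under 40% early, over 60% late) it is early; where it lies on the way, in per cent of the stretch, is another measure. Among the bonds at O5, at the transition state, O5-H5 is less advanced than O5-O8, and C3-O5 is further along than O5-H5 at the transition state.

In what sequence do the bonds at O5 change? The blind forecast that O5-O8 would change before O5-H5 along the path holds: along the path O5-O8 changes before O5-H5. In numbers, O5-O8 reaches half of its change at 38% of the stretch of the path in which the bonds change, and O5-H5 reaches half of its change at 84% of that stretch. Turning to the carbon C1, along the path C1-O5 lags behind O5-O8. For the hydrogen H5, along the path H5-O4 and O5-H5 change together.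

The blind forecast that the path would run in two stages does not hold: the path has a single stage.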